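How high is the barrier for this step? Turn to the drawing and read it from the metal outward.

`[Pd:1]([Br:3])(<-[P:4](C(C)(C)C)(C)C(C)(C)C)[C@@H:6](C(OC)=O)[CH2:5]c1c(OCc2ccc(cc2)CCCC)cnn(c1=O)C(C)(C)C>>[PdH:1]<-1(<-[P:4](C)(C(C)(C)C)C(C)(C)C)([Br:3])<-[CH:5](=[CH:6]1C(OC)=O)c1c(cnn(C(C)(C)C)c1=O)OCc1ccc(cc1)CCCC`

In kind, the step is a beta-hydride elimination at palladium. What sits on the metal? At the start Pd1 carries di-tert-butylmethylphosphine and bromide. Both geometries and energies are those of a neural network potential, OrbMol v2. You also find C6 bonded to Pd1, and C6 carries a methyl ester. Its neighbour C5 carries H5 and a pyridazinone ring. The ring carbon attached to C5 stands between the ring carbonyl and a carbon bearing a benzyloxy arm, which ends in a para butyl chain. A tert-butyl group sits on the ring nitrogen beside the carbonyl. At the start H5 and C5 are held by Pd1 in an agostic contact, which the drawing omits. In the drawing Pd1-H5 forms while C5-H5 breaks; C5 joins Pd1 as part of the bound alkene. On Pd1, C6 lies opposite P4 at the start and the former H5 opposite Br3 at the end, and no rearranged form was examined. At the end the two groups on the bound alkene stand on opposite sides of the double bond.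

A forecaster saw the kind of step, the drawing and a short note on the start, and no number. It reasoned that the agostic contact left C5-H5 already stretched and H5 already near Pd1, so the elimination needed no ligand loss or rotation, only a short slide of H5 onto the metal, and the barrier ought to be small. It took the phosphine as a spectator that kept the metal low-coordinate, and it judged that bromide, a weak partner opposite the agostic site, suited the hydride taking shape there. It reckoned that the electron-poor ring on C5 weakened C5-H5 and that the ester on C6 helped make an alkene able to accept electrons back from Pd1, and both lowered its estimate. It held that crowding against the tert-butyl groups and the stabilised agostic start kept the barrier from vanishing. For the saddle point it pictured a step early in bond breaking but late for the metal, with Pd1-H5 almost a finished hydride bond and C5-H5 well past an agostic length yet unbroken.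

What did the calculation find? Follow H5 first. C5-H5 is 1.19 Å in the starting form and 1.66 Å at the top of the barrier. At the top of the barrier Pd1-H5 is 1.55 Å, in the final form 1.54 Å. How did the forecaster's lengths fare? On Pd1-H5 at the saddle the forecaster said 1.60 Å, which is 0.05 Å too long. On C5-H5 in the transition state the forecaster gave 1.48 Å, which is 0.18 Å too short. Now look at the carbons. Pd1-C5 runs from 2.31 Å in the starting form to 2.26 Å at the top of the barrier. Pd1-C6 is 2.04 Å in the starting form, 2.16 Å at the top of the barrier and 2.29 Å in the final form. C6-C5 stands at 1.41 Å at the top of the barrier, against 1.48 Å in the starting form and 1.36 Å in the final form. What do the phosphine and the bromide do meanwhile? In the starting form Pd1-P4 is 2.35 Å, at the top of the barrier 2.29 Å, in the final form 2.25 Å. Pd1-Br3 measures 2.49 Å at the top of the barrier, against 2.44 Å in the starting form and 2.53 Å in the final form. At the top of the barrier the angle P4-Pd1-H5 is 85°, in the final form 76°.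

OrbMol v2 was fitted to ωB97M-V/def2-TZVPD, and a small network trained at this level on like steps corrected its electronic energies. What, then, does the step cost you? Barriers count from the starting form, in gas-phase electronic energy. From there the path takes a climb of 3.1 kcal/mol to the saddle point. One starting conformer stands behind the barrier. The end minus the start comes to 0.1 kcal/mol, and the two count as level. Electronic energies hold no zero-point energy, while a hydrogen moves in this step. The guess for the barrier, 5.0 kcal/mol, was 1.9 kcal/mol too high.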